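`N[C:5](=[NH2+])[NH:6][O-:4].C[CH3:9]`

Three bonds carry this reaction: C5-C9 forms, O4-H9 forms, and C9-H9 breaks. The whole change is `N[C:5](=[NH2+])[NH:6][O-:4].C[CH3:9]>>C[CH2:9][C:5](N)(N)[NH:6][OH:4]`. The two starting molecules are `N[C:5](=[NH2+])[NH:6][O-:4]` and ethane, `C[CH3:9]`. In the nitrogen compound, C5 holds three nitrogens. One of them is drawn as a positively charged doubly bonded nitrogen, one is a plain amino group, and the third is N6, which bears the negatively charged oxygen O4. Ethane offers nothing but its methyl groups, one of which holds the carbon C9 and the hydrogen H9 on it. In the product `C[CH2:9][C:5](N)(N)[NH:6][OH:4]`, the ethyl group is attached to C5 through C9, the formal charges are gone, and H9 has ended up on O4 as a hydroxyl hydrogen.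

So H9 has to travel from carbon to oxygen, and C9 has to find C5, two atoms away from that oxygen. That leaves several things open. How high is the climb? Where on the path does the transition state lie? Which of the changing bonds has come further there? Does everything happen in a single event, or does the path show separate events?

Two conventions are needed for what comes next. In what follows, by bond order is meant the Wiberg bond order in the IAO basis, by charge the IAO charge. Also, energies are given in electronic energy at B3LYP-D3(BJ)/def2-SVP in the gas phase, unless something else is named, and a barrier is counted from the complex of the two partners.

Start at the reactant end and look at where H9 stands between its carbon and the oxygen, and at the gap between the two carbons: 1% into the stretch of the path in which the bonds change, the electronic energy at B3LYP-D3(BJ)/def2-SVP in the gas phase stands at 11.7 kcal/mol above the complex of the two partners; C5-C9 is 2.70 Å long (bond order 0.02), O4-H9 is 1.78 Å long (0.08), C9-H9 is 1.10 Å long (0.88).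

The next thing to locate is the top of the path. In the calculation, the transition state comes at 42% of the stretch of the path in which the bonds change. By a second yardstick, judged by how far the bond changes have come, the transition state is central. What about the hydrogen at that place? For its two bonds, at the transition state, C9-H9 and O4-H9 are about equally far along. Set against the carbon-carbon bond, at the transition state, C5-C9 is less advanced than O4-H9. The midpoints of the individual bonds can be read as well: O4-H9 reaches half of its change at 37% of the stretch of the path in which the bonds change, and C5-C9 reaches half of its change at 54% of that stretch. On the question of separate events, along the path the bonds change in one stage.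

Now go past the top and check the same three distances again, with an eye on what is left between C9 and H9 and on the state of the link between the two carbons: 75% into the stretch of the path in which the bonds change, the electronic energy at B3LYP-D3(BJ)/def2-SVP in the gas phase stands at 28.8 kcal/mol above the complex of the two partners; C5-C9 is 2.04 Å long (bond order 0.69), O4-H9 is 0.98 Å long (0.80), C9-H9 is 1.89 Å long (0.07).

That leaves the height of the climb itself. The path's own level yields a barrier of 40.0 kcal/mol in electronic energy above the complex of the two partners at B3LYP-D3(BJ)/def2-SVP in the gas phase. An energy evaluated on the same geometries comes out as a barrier of 41.5 kcal/mol in electronic energy above the complex of the two partners at ωB97M-V/def2-TZVP//B3LYP-D3(BJ)/def2-SVP in the gas phase.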